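Look with me at the groups on the reacting atoms of this reaction: `C[C:3]#[N+:8][CH2-:1].C/[CH:9]=[CH:7]\[N+](=O)[O-]>>C[C:3]1=[N:8][CH2:1][C@H:7]([N+](=O)[O-])[C@@H:9]1C`. As drawn, from left to right, this step is a 1,3-dipolar cycloaddition of a nitrile ylide to an alkene. What do you have on the left? Read along the ylide and you meet C3, N8 and C1 in a row. C3 carries a methyl group, N8 in the middle bears the formal positive charge, and C1 is a methylene end with the formal negative charge. And its partner? That is an alkene with its double bond between C9 and C7. C9 carries a methyl group, C7 carries the nitro group, and each of the two has one hydrogen. You will see that the methyl and nitro groups are drawn cis across that double bond. What stands on the right? One molecule, a cyclic imine whose five-membered ring is made of C3, N8, C1, C7 and C9. Which bonds are new? C3-C9 forms, between the two methyl-bearing carbons, and C1-C7 forms, between the methylene end and the nitro-bearing carbon. C9-C7 drops to a single bond. The carbon-nitrogen triple bond of the ylide is a double bond in the ring, and the formal charges on N8 and C1 are gone. C7 and C9 are both drawn as stereocentres in the product. Electronic energies in the gas phase are used throughout; a reaction energy is the difference between the separate, relaxed molecules of the two sides; only the level of the energy changes: the geometries are those of B3LYP-D3(BJ)/def2-SVP. The reaction energy of this step is -76.9 kcal/mol at M06-2X/def2-TZVP, -80.7 kcal/mol at ωB97M-V/def2-TZVP, a shift of -3.8 kcal/mol. In this class, with 262 steps counted, the shift has its median at -3.8 kcal/mol; -4.3 kcal/mol to -3.4 kcal/mol holds eight of ten; this step is among those counted and lies inside that span. Given a further step of the class, the reaction energy at ωB97M-V/def2-TZVP is estimated as the one at M06-2X/def2-TZVP less 3.8 kcal/mol, with a margin of 0.5 kcal/mol (how far the span above reaches from its median); such a margin covers the move from one level to the other and says nothing of the error left at the second. On this step -76.9 kcal/mol less 3.8 kcal/mol gives -80.7 kcal/mol, which is the value computed at ωB97M-V/def2-TZVP to the tenth.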